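`C[C:4]([N+](=O)[O-])=[CH2:1].FC(F)(F)c1cccc([C:3](=[O:10])[O:5][OH:2])c1>>C[C@@:4]1([N+](=O)[O-])[CH2:1][O:2]1.FC(F)(F)c1cccc([C:3]([OH:10])=[O:5])c1`

`C[C:4](Cl)=[CH2:1].FC(F)(F)c1cccc([C:3](=[O:10])[O:5][OH:2])c1>>C[C@:4]1(Cl)[CH2:1][O:2]1.FC(F)(F)c1cccc([C:3]([OH:10])=[O:5])c1`

One class holds both reactions shown: taken from left to right as drawn, either one is an epoxidation of an alkene by a peracid (the Prilezhaev reaction).

The single change between the two structures is the group on C4: a nitro group in the nitro member, a chlorine atom in the chloro member. On the left-hand side of each reaction stand an alkene and a peracid. The alkene has a C1-C4 double bond with C1 as its methylene end, and C4 carries a methyl group and the varied group. The peracid has a benzene ring with a trifluoromethyl group on it, and its peracid chain runs from C3 through O5 and O2 to H2, with O10 double-bonded to C3. On the right-hand side stand an epoxide and a carboxylic acid. The epoxide is a three-membered ring of two carbons and one oxygen.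

Now the bonds, the same for both members. New on the right-hand side: C1-O2 and C4-O2, which close the ring, and H2-O10. Gone from the left-hand side: O2-H2 and O2-O5. C1-C4 drops to a single bond. In the acid, O5-C3 rises to a double bond and C3-O10 drops to a single bond.

The varied group sits directly on C4, an atom whose bonds change. On the left-hand side C4 is an alkene carbon; on the right-hand side it is a ring carbon of the epoxide, still bearing that group.

Either member's reaction energy is a difference between the separate, relaxed molecules of the two sides: right-hand side less left-hand side; only the kind of energy changes; level and medium stay B3LYP-D3(BJ)/def2-SVP and the gas phase; a difference of 1.0 kcal/mol or less is too close to call; above that, the lower reaction energy is the more negative or less positive one; the four numbers rest on the structures optimised at B3LYP-D3(BJ)/def2-SVP, on which the harmonic frequencies are computed at the same level; a molecule's zero-point-corrected energy takes in, beside the electronic energy, the energy that its harmonic vibrations keep at absolute zero.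

The reaction energies in electronic energy are -48.6 kcal/mol (the nitro member) and -49.8 kcal/mol (the chloro member): the chloro member is lower in reaction energy by 1.2 kcal/mol.

The nitro member has a reaction energy of -47.3 kcal/mol in the zero-point-corrected energy, the chloro member one of -48.3 kcal/mol: a difference of 1.0 kcal/mol, too close to call.

On paper, the chloro member's reaction forwards and the nitro member's backwards add up to an exchange, whose energy is the chloro member's reaction energy less the nitro member's.

On going from electronic energy to the zero-point-corrected energy the reaction energy of the nitro member shifts by +1.3 kcal/mol, the one of the chloro member by +1.5 kcal/mol; the difference reads -1.2 kcal/mol in electronic energy and -1.0 kcal/mol in the zero-point-corrected energy and so changes by 0.2 kcal/mol.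

For this class the count runs over 570 pairs, which draw on 412 reactions: by size, reaction energies shift by 1.5 kcal/mol in the median and differences change by 0.1 kcal/mol; eight in ten differences change by no more than 0.2 kcal/mol; 314 pairs can be ranked in electronic energy, and in the zero-point-corrected energy the ranking is unchanged in 288, reversed in none and lost, as too close, in 26; that count includes this pair.

For one more pair from the class, estimate the difference in the zero-point-corrected energy by the one in electronic energy; eight times out of ten the two lie within 0.2 kcal/mol; the ranking is kept in 288 of 314 ranked pairs; one reaction energy alone shifts by 1.5 kcal/mol in the median, at least double the 0.1 kcal/mol of a difference; the accuracy of the harmonic treatment is not what these counts test.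

The rule, applied to this pair, misses by 0.2 kcal/mol, within the 0.2 kcal/mol allowed; the chloro member lies lower in electronic energy, while in the zero-point-corrected energy no lower member can be named.

How often such an estimate holds was counted on some computed cases of the class; for further cases it may hold less often.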